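Two molecules go in, and I see two ways to join them. They are `[CH:2]#[C:3]c1ccc(C(=O)OC)cc1` and `C[S:9][OH:6]`. I look at the alkyne. C2 is the terminal carbon and keeps its own hydrogen. C3 carries the ring with the ester group. In the other molecule, S9 bears a methyl group and O6, and O6 bears H6. Here is the fork: S9 goes to one alkyne carbon and H6 goes to the other. In both directions O6-H6 breaks and O6 stays on sulfur.

I write out one way: `COC(=O)c1ccc([C:3]#[CH:2])cc1.C[S:9][OH:6]>>COC(=O)c1ccc([C:3](=[CH2:2])[S@@:9](C)=[O:6])cc1`. Here C3-S9 forms and C2-H6 forms. C2 ends as a methylene end, and sulfur shares C3 with the ring. Now the other way: `COC(=O)c1ccc([C:3]#[CH:2])cc1.C[S:9][OH:6]>>COC(=O)c1ccc(/[CH:3]=[CH:2]/[S@:9](C)=[O:6])cc1`. Here C2-S9 forms and C3-H6 forms. Ring and sulfur stand on opposite carbons of the alkene, drawn trans. Each way makes two bonds and breaks one. I call them the C3 path and the C2 path.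

Three things are open. How far has each new bond come at each transition state? How high is each barrier above the same two molecules? And what differs between the two transition states?

I start with the bonds. Bond orders are Wiberg bond orders in the IAO basis and charges are IAO charges, at B3LYP-D3(BJ)/def2-SVP. On the C3 path, H6 moves from O6 toward C2, and S9 closes on C3. C2-H6 stands at 38% of its change in bond order at the transition state of the sulfur at more substituted carbon path, and C3-S9 stands at 43% of its change in bond order. On the C2 path the two carbons swap roles: H6 heads for C3 and S9 heads for C2. C3-H6 stands at 34% of its change in bond order at the transition state of the sulfur at less substituted carbon path, and C2-S9 stands at 48% of its change in bond order.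

Now I need the heights. Energies are given in electronic energy at ωB97M-V/def2-TZVP//B3LYP-D3(BJ)/def2-SVP in the gas phase and a barrier is counted from the separated molecules, unless something else is named. Both paths start from the same pair of molecules. From the sulfur at more substituted carbon path to the sulfur at less substituted carbon path the barrier in electronic energy above the separated molecules at ωB97M-V/def2-TZVP//B3LYP-D3(BJ)/def2-SVP in the gas phase goes up by 2.4 kcal/mol, from 12.4 kcal/mol to 14.8 kcal/mol. The sulfur at more substituted carbon path is favoured over the sulfur at less substituted carbon path, of the paths computed.

Next I ask what differs at the saddle points. I begin with what they share. The transition state is early in both paths. The two paths are about the same in the share of its change in bond order that O6-H6 has made, the charge on O6 and the charge on H6, all at the transition state.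

Now the moving hydrogen. How does its departure from O6 compare with its arrival on carbon? O6-H6 and C2-H6 are about equally far along at the transition state of the sulfur at more substituted carbon path. I put the same question to the other saddle point. O6-H6 and C3-H6 are about equally far along at the transition state of the sulfur at less substituted carbon path.

Next I read the charges on the alkyne carbons, path by path. The C3 path has -0.34 e on C2 at the transition state of the sulfur at more substituted carbon path and -0.03 e on C3. The C2 path has -0.18 e on C3 at the transition state of the sulfur at less substituted carbon path and -0.21 e on C2. Sulfur gets the same check. The charge on S9 at the transition state of the sulfur at more substituted carbon path, 0.62 e, is more negative than that at the transition state of the sulfur at less substituted carbon path, 0.65 e.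

What about the products? I set the two reactions side by side. The reaction energy in electronic energy between the separate, relaxed molecules of the two sides at ωB97M-V/def2-TZVP//B3LYP-D3(BJ)/def2-SVP in the gas phase on the sulfur at more substituted carbon path, -31.5 kcal/mol, and that on the sulfur at less substituted carbon path, -31.3 kcal/mol, are about the same.

Last I return to the barriers, this time with the energies from the geometry optimisations: the barrier in electronic energy above the separated molecules at B3LYP-D3(BJ)/def2-SVP in the gas phase on the sulfur at less substituted carbon path, 9.3 kcal/mol, is higher than that on the sulfur at more substituted carbon path, 6.1 kcal/mol.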